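`[CH:8]#[CH:6].FC(F)[S:1][OH:9]`

The bonds to be made are C8-H9 and C6-S1, and the bond to be broken is O9-H9, all in `[CH:8]#[CH:6].FC(F)[S:1][OH:9]>>FC(F)[S@@:1]([CH:6]=[CH2:8])=[O:9]`. Reading the drawing from left to right, H9 starts on O9 and ends on C8. C6 ends bonded to S1, the sulfur that carries the difluoromethyl group on both sides. C8-C6, drawn triple on the left, stands double on the right. O9 stays on S1 and is drawn with a double bond to it in the product. As drawn, from left to right, this step is a syn addition of a sulfenic acid to an alkyne over five centres, giving the vinyl sulfoxide.

Where do the structures for this step come from? The saddle point and the minima on both sides were optimised at B3LYP-D3(BJ)/def2-SVP in the gas phase. Every other level in this text is a single point on those optimised structures. Two questions are open: how high is the barrier, and how far does its value differ from one level to the next?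

Start with the level of the optimisation. What are the barrier and the reaction energy there? Unless something else is named, an energy here is an electronic energy at B3LYP-D3(BJ)/def2-SVP in the gas phase and a barrier is counted from the separated molecules. For the barrier, the calculation has a barrier that comes to 9.6 kcal/mol above the separated molecules, in electronic energy at B3LYP-D3(BJ)/def2-SVP in the gas phase. Between the two sides it finds a -25.0 kcal/mol reaction energy between the separate, relaxed molecules of the two sides, in electronic energy at B3LYP-D3(BJ)/def2-SVP in the gas phase.

What part does the dispersion term play in that barrier? At B3LYP-D3(BJ)/def2-SVP, in electronic energy, the D3(BJ) dispersion term lowers the barrier, counted from the separated molecules, by 4.3 kcal/mol. Stripped of this term, the step shows a barrier that comes to 13.9 kcal/mol above the separated molecules, in electronic energy at B3LYP/def2-SVP//B3LYP-D3(BJ)/def2-SVP in the gas phase. The two sides of the reaction then stand apart by a -20.6 kcal/mol reaction energy between the separate, relaxed molecules of the two sides, in electronic energy at B3LYP/def2-SVP//B3LYP-D3(BJ)/def2-SVP in the gas phase.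

The next question keeps the basis set and changes the functional: what does ωB97X-D/def2-SVP give for this saddle point? On those geometries the step shows a barrier that comes to 14.3 kcal/mol above the separated molecules, in electronic energy at ωB97X-D/def2-SVP//B3LYP-D3(BJ)/def2-SVP in the gas phase. For the reaction as a whole there is a -23.7 kcal/mol reaction energy between the separate, relaxed molecules of the two sides, in electronic energy at ωB97X-D/def2-SVP//B3LYP-D3(BJ)/def2-SVP in the gas phase. Set against the level of the optimisation, from B3LYP-D3(BJ)/def2-SVP to ωB97X-D/def2-SVP//B3LYP-D3(BJ)/def2-SVP the barrier, counted from the separated molecules, rises by 4.7 kcal/mol; both barriers are in electronic energy in the gas phase.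

One level remains, and it differs in functional and in basis set alike. What does M06-2X/6-311+G(d,p) give for the same step? On the same geometries the step comes out with a barrier that comes to 18.5 kcal/mol above the separated molecules, in electronic energy at M06-2X/6-311+G(d,p)//B3LYP-D3(BJ)/def2-SVP in the gas phase. For the two sides it has a -17.8 kcal/mol reaction energy between the separate, relaxed molecules of the two sides, in electronic energy at M06-2X/6-311+G(d,p)//B3LYP-D3(BJ)/def2-SVP in the gas phase. Measured against the level of the optimisation once more, from B3LYP-D3(BJ)/def2-SVP to M06-2X/6-311+G(d,p)//B3LYP-D3(BJ)/def2-SVP the barrier, counted from the separated molecules, rises by 8.9 kcal/mol; both barriers are in electronic energy in the gas phase. Outside that comparison, ωB97M-V/def2-TZVP, which benchmarks usually find more accurate, gives this step a barrier of 15.4 kcal/mol and a reaction energy of -28.6 kcal/mol on the same geometries.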